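The groups at the reacting atoms can be read directly from the reaction as drawn, `[CH:2]#[N+:1][O-:4].N#CCOC(=O)[CH:8]=[CH2:7]>>N#CCOC(=O)[C@@H:8]1[CH:2]=[N:1][O:4][CH2:7]1`. The step drawn here, read from left to right, is a 1,3-dipolar cycloaddition of a nitrile oxide to an alkene. In `[CH:2]#[N+:1][O-:4]`, the reacting carbon C2 bears one hydrogen as its sole substituent and is joined by a triple bond to N1, which in turn is bonded to O4. C2, N1 and O4 make up the entire heavy-atom chain of this molecule; N1 carries a formal positive charge and O4 a formal negative charge. The partner `N#CCOC(=O)[CH:8]=[CH2:7]` is cyanomethyl acrylate. Its carbon-carbon double bond joins C8 to C7. C8 bears one hydrogen and the ester carbonyl carbon, whereas C7 is a terminal methylene carbon with two hydrogens. The ester oxygen leads on to a methylene group, and that methylene group bears the cyano group. The labels pair the ends of the two molecules as follows: the C2-C8 bond forms between the nitrile oxide carbon and the ester-bearing alkene carbon, and the O4-C7 bond forms between the nitrile oxide oxygen and the methylene end. In the same step, C8-C7 drops to a single bond and C2-N1 drops to a double bond. The ester and cyano groups stay intact as drawn. The product, `N#CCOC(=O)[C@@H:8]1[CH:2]=[N:1][O:4][CH2:7]1`, holds a new five-membered ring, closed by these two new bonds, with the ester group on the ring carbon C8. N1 and O4 are formally neutral, and C8 is now a stereocentre, drawn in one configuration. Counted from the separated molecules: electronic energies, gas phase, geometries from B3LYP-D3(BJ)/def2-SVP throughout. From B3LYP/def2-SVP to B3LYP-D3(BJ)/def2-SVP this step's barrier goes from 13.4 kcal/mol to 7.6 kcal/mol: by -5.8 kcal/mol. In its class, 1,453 steps computed alike, the same change comes to -7.7 kcal/mol in the median and to between -9.1 kcal/mol and -6.3 kcal/mol in eight of ten: this step lies over the upper end of that span. What to allow for on a next step of this class computed alike: 1.4 kcal/mol around the barrier at B3LYP/def2-SVP with the class's median added, as in eight of ten or more of these steps. On this step itself 13.4 kcal/mol with the median added gives 5.7 kcal/mol, 1.9 kcal/mol from the 7.6 kcal/mol at B3LYP-D3(BJ)/def2-SVP: outside that allowance.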